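In `CC(C)C[C:4](/[CH:8]=[C:1](/C)[O:5][CH:6]=O)=[O:3]>>CC(C)C/[C:4](=[CH:8]/[C:1](C)=[O:5])[O:3][CH:6]=O`, the formyl carbon C6 carries one hydrogen and a doubly bonded oxygen, and its third bond runs to O5, the oxygen on the alkene carbon C1. C1 also bears a methyl group and is double-bonded to C8, a carbon with one hydrogen. C8 is joined to the ketone carbon C4, which holds the carbonyl oxygen O3 and an isobutyl group. The reactant is an enol formate with a ketone on the far side of C8. The atoms O3, C4, C8, C1 and O5 form an open chain, with the formyl group attached at the O5 end and O3 free of it at the other. In the reaction the formyl group passes from one end of this chain to the other: O3-C6 forms and O5-C6 breaks. C4-C8 rises to a double bond and O3-C4 drops to a single bond, while C1-O5 rises to a double bond and C8-C1 drops to a single bond. The product is an isomer of the reactant, a new enol formate in which C4 bears the ester oxygen O3 and C1 is a ketone carbon.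

A card (the numbers of one class's reactions, counted together) of this reaction's class rests on 38 reactions that we have computed ourselves; each is, as drawn, a 1,5-shift of an acyl group between the two oxygens of an enol ester of a 1,3-dicarbonyl compound; these reactions all start from an enol formate, acetate or other ester formed at the acetyl group of a 1,3-diketone, or an enol acetate formed at the formyl group of a 3-oxoaldehyde; they have 9 to 13 non-hydrogen atoms in all. The level is ωB97M-V/def2-TZVP//B3LYP-D3(BJ)/def2-SVP in the gas phase, the energies are electronic, and a barrier counts from the minimum at the reactant end of the path. The card's median barrier is 14.3 kcal/mol, and eight of ten of its barriers lie between 11.6 kcal/mol and 15.7 kcal/mol. On its own members, one left out at a time, the card's estimate errs by 1.5 kcal/mol on the mean and stays within two kcal/mol for 71% of them. For this reaction the estimate, the median of the other members, is 14.4 kcal/mol. Calculated, this reaction's barrier is 11.6 kcal/mol. This barrier lies at the lower edge of the span in which eight of ten of the card's barriers lie, within 0.1 kcal/mol of that end. The estimate stands 2.8 kcal/mol too high, which is larger than the 1.5 kcal/mol that the card errs by on the mean. At the saddle point, in eight of ten of the card's reactions O3-C6 measures between 1.67 Å and 1.77 Å; the card's estimate is 1.74 Å, the calculated length 1.66 Å; in eight of ten of the card's reactions O5-C6 measures between 1.67 Å and 1.78 Å; the card's estimate is 1.74 Å, the calculated length 1.67 Å.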